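`CC(=O)c1cc[c:2]([S@@+:5]([CH2-:4])[CH2:7][CH3:1])cc1`

A: Start at sulfur. S5 carries three carbons: C2 of the aryl ring, the methylene carbon C4 and C7 of an ethyl group. S5 bears the formal plus charge and C4 the formal minus charge. The ring has an acetyl group on the carbon opposite C2, and H1 sits on C1, the terminal carbon of the ethyl group.

B: Write the step out, with the labels on.

A: As drawn, the step runs `CC(=O)c1cc[c:2]([S@@+:5]([CH2-:4])[CH2:7][CH3:1])cc1>>CC(=O)c1cc[c:2]([S:5][CH3:4])cc1.[CH2:7]=[CH2:1]`

B: Where does H1 stand relative to C4 in that drawing?

A: C4 and C1 are joined through S5 and C7. The chain of atoms runs C4, S5, C7, C1, H1.

B: Which bonds change on that drawing?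

A: H1-C4 forms, H1-C1 breaks and C7-S5 breaks. C1-C7 rises to a double bond. On the right of the arrow stand the sulfide `[CH3:4][S:5][c:2]1ccc(C(C)=O)cc1` and the alkene `C=C`. In the sulfide S5 is bonded to C2 and C4, neither S5 nor C4 carries a formal charge, and C4 is a methyl carbon. The acetyl group and the ring are drawn alike on both sides.

A: The step drawn here, read from left to right, is an alpha',beta elimination of a free sulfonium ylide over five centres, the ylide carbon taking the beta hydrogen, giving an alkene and a sulfide.

B: Then walk me along the path, from the reactant end.

A: We watch H1 between C1 and C4, and S5 with C7. The charges are IAO charges and the bond orders are of Wiberg's kind, in the IAO basis. Unless something else is named, an energy here is an electronic energy at B3LYP-D3(BJ)/def2-SVP in the gas phase and a barrier is counted from the minimum at the reactant end of the path. With H1 and C7-S5 in view, once 24% of the stretch of the path in which the bonds change lies behind, the electronic energy at B3LYP-D3(BJ)/def2-SVP in the gas phase has come to 6.7 kcal/mol above the minimum at the reactant end of the path; H1-C4 measures 2.31 Å (bond order 0.05), H1-C1 measures 1.11 Å (0.90), C7-S5 measures 1.99 Å (0.68).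

B: Where does the transition state lie?

A: 58% of the stretch of the path in which the bonds change lies before the transition state. Early or late is judged here by the bond orders: on average the three forming and breaking bonds have come 34% of their way at the transition state (early under 40%, late over 60%), which makes it early; the place on the way, in per cent of the stretch, is a second measure. The calculation finds an 11.7 kcal/mol barrier above the minimum at the reactant end of the path, in electronic energy at B3LYP-D3(BJ)/def2-SVP in the gas phase. Beside it stands a 20.2 kcal/mol barrier above the minimum at the reactant end of the path, in electronic energy at ωB97M-V/def2-TZVP//B3LYP-D3(BJ)/def2-SVP in the gas phase.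

B: Do H1-C1 and H1-C4 change together, or one after the other?

A: Along the path H1-C1 and H1-C4 change together. The path runs in one stage.

B: And how does C7-S5 stand at the transition state beside those two?

A: C7-S5 is further along than H1-C4 at the transition state, and C7-S5 is further along than H1-C1 at the transition state.

B: Past the transition state, what do H1 and C7-S5 show?

A: Back at H1 and C7-S5, once 75% of the stretch of the path in which the bonds change lies behind, the electronic energy at B3LYP-D3(BJ)/def2-SVP in the gas phase has come to 7.0 kcal/mol below the minimum at the reactant end of the path; H1-C4 measures 1.14 Å (bond order 0.82), H1-C1 measures 1.76 Å (0.13), C7-S5 measures 2.39 Å (0.21). The path goes on beyond the point at 75% of that stretch: the energy there is still 28.6 kcal/mol above the minimum at the product end of the path. The step has a reaction energy of -35.6 kcal/mol between the minima at the two ends of the path, in electronic energy at B3LYP-D3(BJ)/def2-SVP in the gas phase.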